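Bonds to make and break in `FC(F)(F)[C:4](=[CH2:1])[CH2:5][CH2:3][C:9](C(F)(F)F)=[CH2:7]>>FC(F)(F)[C:4]([CH2:1][CH2:7][C:9](C(F)(F)F)=[CH2:3])=[CH2:5]`: C1-C7 has to be made, C5-C3 has to be broken. The step drawn here, read from left to right, is a Cope rearrangement.

Reading the reactant along its chain: C1 is a methylene end, double-bonded to C4. C4 carries a trifluoromethyl group and is singly bonded to C5. C5 and C3 are the two methylene carbons in the middle of the chain, and the bond between them is the one that gets cut. C3 is singly bonded to C9, which carries the second trifluoromethyl group and is double-bonded to C7, the other methylene end. So this is an open chain of six carbons with a double bond at each end and one trifluoromethyl group on each inner alkene carbon. The drawn molecule has no ring and no formal charge.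

At the saddle point the six reacting atoms C1, C4, C5, C3, C9 and C7 form a ring of six atoms, a chair.

Now the changes. C1-C7 forms and C5-C3 breaks. C1-C4 drops to a single bond, and so does C9-C7. C4-C5 rises to a double bond, and so does C3-C9. Each trifluoromethyl group stays on its carbon, and every hydrogen stays where it is drawn.

New in the product: C1 and C7 are now the two inner methylene carbons, joined to each other, and C5 and C3 are the methylene ends. Strip the labels and both sides of the arrow are one and the same molecule.

Geometries from B3LYP-D3(BJ)/def2-SVP; on them electronic energies in the gas phase, barriers from the reactant at its lowest located minimum. From B3LYP-D3(BJ)/def2-SVP to B3LYP-D3(BJ)/def2-TZVP this step's barrier goes from 28.8 kcal/mol to 29.9 kcal/mol: by +1.1 kcal/mol. Over 506 steps of the class, computed alike, that change has a median of -0.3 kcal/mol; its middle eight tenths run from -1.0 kcal/mol to +0.7 kcal/mol: this step lies over the upper end of that span. A small median move, -0.3 kcal/mol: on a next step of this class computed alike allow for 1.0 kcal/mol around the barrier at B3LYP-D3(BJ)/def2-SVP with the median added: so near the sum came to the barrier at B3LYP-D3(BJ)/def2-TZVP in eight of ten or more of these steps. For this step the sum is 28.5 kcal/mol and the barrier at B3LYP-D3(BJ)/def2-TZVP 29.9 kcal/mol: 1.4 kcal/mol apart, outside the allowance.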